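Nothing here is taken on trust, so start with what the drawing itself shows. In `C[CH:6]=[N+:3]=[N-:2]`, C6 carries a methyl group and one hydrogen and is joined to N3, and N3 is joined to the terminal N2. In `CCN=[C:9]=[S:4]`, C9 stands between S4 and the nitrogen that bears the ethyl group. The product as drawn, `CC/N=[C:9]1/[C@@H:6](C)[N:3]=[N:2][S:4]1`, holds a five-membered ring. The methyl group stays on C6 there, and the nitrogen with the ethyl group stands outside the ring, doubly bonded to C9. Two new bonds close that ring: C6-C9 forms and N2-S4 forms. In the same drawing, C6-N3 drops to a single bond and C9-S4 drops to a single bond. The ethyl group and the methyl group carry none of the bonds that change.

The step drawn here, read from left to right, is a 1,3-dipolar cycloaddition of a diazo compound to an isothiocyanate.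

The drawing is silent on heights and on sequence, and those need a calculation. Before any number counts, its terms must be plain: energies are given in electronic energy at B3LYP-D3(BJ)/def2-SVP in the gas phase and a barrier is counted from the complex of the two partners, unless something else is named. Any word on bonds needs one more convention: bond orders are Wiberg bond orders in the IAO basis and charges are IAO charges.

Where do C6 and C9 stand at the near end of the stretch, and where do N2 and S4? At 1% of the stretch of the path in which the bonds change, the electronic energy at B3LYP-D3(BJ)/def2-SVP in the gas phase is 11.5 kcal/mol above the complex of the two partners, with C6-C9 at 2.69 Å (bond order 0.07), N2-S4 at 3.03 Å (0.03).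

Where does the transition state lie? The transition state comes at 34% of the stretch of the path in which the bonds change.

How high is it? The calculation gives a 17.6 kcal/mol barrier at B3LYP-D3(BJ)/def2-SVP in the gas phase, in electronic energy, above the complex of the two partners. A sceptic asks for a second opinion, and the calculation supplies a 16.6 kcal/mol barrier at ωB97M-V/def2-TZVP//B3LYP-D3(BJ)/def2-SVP in the gas phase, in electronic energy, above the complex of the two partners.

How far have the two forming bonds come at that saddle? The two forming bonds have made 29% of their change in bond order at the transition state, on average: by that measure (under 40% early, over 60% late) it is early; where it lies on the way, in per cent of the stretch, is another measure.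

Which of C6-C9 and N2-S4 has the lead there? At the transition state, C6-C9 is further along than N2-S4.

Does that order last along the path? Along the path N2-S4 lags behind C6-C9.

At what point is each of the two half changed? C6-C9 is half changed at 38% of the stretch of the path in which the bonds change, and N2-S4 is half changed at 60% of that stretch.

Along the path the bonds change in one stage.

Now N2-S4 and C6-C9 once more: where do their atoms stand at the far end of the stretch? At 100% of the stretch of the path in which the bonds change, the electronic energy at B3LYP-D3(BJ)/def2-SVP in the gas phase is 6.6 kcal/mol below the complex of the two partners, with C6-C9 at 1.54 Å (bond order 0.94), N2-S4 at 1.97 Å (0.82). The step as a whole comes out with a -7.7 kcal/mol reaction energy at B3LYP-D3(BJ)/def2-SVP in the gas phase, in electronic energy, between the minima at the two ends of the path. This step's reaction energy is better taken from ωB97M-V/def2-TZVP, which on the same geometries gives -15.7 kcal/mol.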